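`C[Si](C)(C)O[C:8]1=[CH:9][C@@H:6](C)[S:3](=O)(=O)[CH2:7]1>>C[Si](C)(C)O[C:8](/[CH:9]=[CH:6]/C)=[CH2:7].O=[S:3]=O`

`C[C:8]1=[CH:9][C@@H:6](C)[S:3](=O)(=O)[CH2:7]1>>C[C:8](/[CH:9]=[CH:6]/C)=[CH2:7].O=[S:3]=O`

The two reactions drawn here belong to one class: read from left to right, each is a cheletropic loss of sulfur dioxide from a 3-sulfolene to a diene.

The single change between the two structures is the group on C8: a trimethylsiloxy group, bound through its oxygen atom, in the trimethylsiloxy member, and a methyl group in the methyl member. Each reactant is a five-membered ring of one sulfur atom and four carbon atoms. Around the ring, S3 carries two oxygen atoms and is bonded to C6 and C7; C6 is a stereocentre that bears a methyl group and is bonded to C9; C9 is doubly bonded to C8; and C8 is bonded to C7, a methylene carbon. In both members the bonds that break are C6-S3 and C7-S3. C6-C9 rises to a double bond, C8-C7 rises to a double bond, and C9-C8 drops to a single bond. The changed group stands on a carbon that holds no bond to sulfur; C8 lies next to C7, which loses its bond to S3, and both of its ring bonds change order. The products are sulfur dioxide, which holds S3 and its two oxygen atoms, and an open-chain diene running C7, C8, C9, C6, with the changed group on C8 and the methyl group on C6.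

Gaps of 1.0 kcal/mol or less are left uncalled; the energies at both levels rest on the geometries optimised at B3LYP-D3(BJ)/def2-SVP; a barrier means, for both members, the height above the reactant at its lowest located minimum; all barriers here are electronic energies in the gas phase.

For the trimethylsiloxy member the barrier at M06-2X/def2-TZVP is 27.6 kcal/mol, for the methyl member it is 31.2 kcal/mol; the trimethylsiloxy member's is the lower by 3.6 kcal/mol.

At ωB97M-V/def2-TZVP the barrier is 29.4 kcal/mol for the trimethylsiloxy member and 33.1 kcal/mol for the methyl member; between the two lies a gap of 3.7 kcal/mol, the trimethylsiloxy member being the lower.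

From M06-2X/def2-TZVP to ωB97M-V/def2-TZVP the trimethylsiloxy member's barrier moves by +1.8 kcal/mol and the methyl member's by +1.9 kcal/mol; taken as the methyl member's barrier less the trimethylsiloxy member's, the gap is +3.6 kcal/mol at M06-2X/def2-TZVP and +3.7 kcal/mol at ωB97M-V/def2-TZVP, a move of 0.1 kcal/mol.

For the 438 pairs counted in this class, which 294 reactions make up, a gap moves by 0.2 kcal/mol in the median where a barrier moves by 2.1 kcal/mol (sizes alone), and by 0.4 kcal/mol or less in eight pairs of ten; where the gap is called at M06-2X/def2-TZVP, in 280 pairs, the order holds at ωB97M-V/def2-TZVP in 267, turns in none and is too close to call in 13; the count takes in this pair too.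

As for a further pair of this class, take the gap at M06-2X/def2-TZVP as the estimate of the gap at ωB97M-V/def2-TZVP, usually to within 0.4 kcal/mol; against a gap's 0.2 kcal/mol, a barrier's own median move is 2.1 kcal/mol: twice as much or more; these numbers leave aside how near either level comes to the truth.

This pair's gap moves by 0.1 kcal/mol, within the allowance of 0.4 kcal/mol; the pair's order holds: the trimethylsiloxy member has the lower barrier at M06-2X/def2-TZVP and at ωB97M-V/def2-TZVP.

How often such an estimate holds was counted on some computed cases of the class; for further cases it may hold less often.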